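Which groups sit on the reacting atoms as drawn? The step reads `C[C:7](=[O:6])[N:4](CC#N)[SiH3:3]>>C/[C:7]([O:6][SiH3:3])=[N:4]\CC#N`. As drawn, from left to right, this step is a 1,3-shift of a silyl group from nitrogen to oxygen.

What does the reactant hold at these atoms? The reactant `C[C:7](=[O:6])[N:4]([SiH3:3])CC#N` is an amide whose nitrogen, N4, is bonded to three atoms: C7 of the carbonyl group, Si3 of the silyl group, and the methylene carbon of a cyanomethyl group. N4 carries no hydrogen. C7 bears a methyl group beside its double bond to O6 and its single bond to N4. O6 is bonded to C7 alone. Si3 bears three hydrogens beside its bond to N4.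

Which parts stay as they are? The methyl group stays on C7 on both sides of the arrow. The cyanomethyl group stays on N4, and no bond inside it changes. The three hydrogens stay on Si3.

Which bonds change? All four lie among Si3, N4, C7 and O6. The Si3-O6 bond forms, and the Si3-N4 bond breaks. N4-C7 rises to a double bond. C7-O6 drops to a single bond.

What is new in the product? In `C/[C:7](=[N:4]\CC#N)[O:6][SiH3:3]`, O6 now bears the silyl group, and N4 now bears the cyanomethyl group and a double bond to C7. As drawn, the methyl group and the cyanomethyl group stand on the same side of the N4-C7 double bond.

Geometries from B3LYP-D3(BJ)/def2-SVP; on them electronic energies in the gas phase, barriers from the reactant at its lowest located minimum. Between B3LYP/def2-SVP and B3LYP-D3(BJ)/def2-SVP this step's barrier moves by +0.9 kcal/mol: from 13.1 kcal/mol to 14.0 kcal/mol. Of its class 137 steps are computed alike: for them that move has a median of +1.0 kcal/mol, and eight of ten lie between +0.6 kcal/mol and +1.5 kcal/mol: this step lies inside that span. A next step of this class computed alike: its barrier at B3LYP/def2-SVP plus the class's median, give or take 0.5 kcal/mol, is what to expect at B3LYP-D3(BJ)/def2-SVP: it held in eight of ten or more of these steps. This step's own sum, 14.1 kcal/mol, misses its barrier at B3LYP-D3(BJ)/def2-SVP by 0.1 kcal/mol: within the allowance; taken as it is, the barrier at B3LYP/def2-SVP misses that at B3LYP-D3(BJ)/def2-SVP by 0.9 kcal/mol; this step is one of the 137 steps counted.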